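`C=[CH:8][O:5][C:9](=C)[N:2](N)O`

The bonds N2-C8, C8-O5, N2-C9 and C9-O5 are the ones at issue in the reaction `C=[CH:8][O:5][C:9](=C)[N:2](N)O>>C=[C:9]=[O:5].C=[CH:8][N:2](N)O`. A carbon-nitrogen bond forms, a carbon-nitrogen bond breaks, a carbon-oxygen bond breaks and a carbon-oxygen single bond becomes a double bond: this pattern the step shares with the other members of its class, steps that start from one molecule, all from two public data sets, all recomputed alike. For the class it counts which bonds change and which of them share an atom, nothing else in the molecule; no member has more than 10 non-hydrogen atoms.

The reactant `C=[CH:8][O:5][C:9](=C)[N:2](N)O` is an open-chain ether with no ring and no formal charge in its drawing. O5 has two neighbours, C8 and C9, and each of these is an alkene carbon. C8 carries one hydrogen and a double bond to a methylene end. C9 carries a double bond to a second methylene end, and its third neighbour is N2. That nitrogen bears an amino group and a hydroxy group, and it has no hydrogen of its own. The step starts from this one molecule and ends in two. The N2-C8 bond forms, while C8-O5 breaks and N2-C9 breaks. At the saddle point the reacting atoms N2, C8, O5 and C9 form a ring of four atoms. C9-O5 rises to a double bond, and this gives ketene, `C=[C:9]=[O:5]`, in which C9 bears two double bonds and nothing else. N2-C8 is the new bond of the second product, `C=[CH:8][N:2](N)O`, where C8 bears N2 in place of O5.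

Electronic energies in the gas phase, barriers from the minimum at the reactant end of the path; both levels on geometries from B3LYP-D3(BJ)/def2-SVP. This step's barrier is 47.5 kcal/mol at B3LYP-D3(BJ)/def2-SVP and 46.3 kcal/mol at ωB97M-V/def2-TZVP: it moves by -1.2 kcal/mol. Among the 128 steps of its class computed alike the median move is +1.0 kcal/mol; between -1.4 kcal/mol and +4.9 kcal/mol lie eight of ten: this step lies inside that span. Here the allowance outweighs the class's median move, +1.0 kcal/mol; for a next step computed alike expect the barrier at ωB97M-V/def2-TZVP within 3.9 kcal/mol of its barrier at B3LYP-D3(BJ)/def2-SVP plus the class's median: in the class itself that held for eight of ten or more of the steps. This step's own barriers, 47.5 kcal/mol at B3LYP-D3(BJ)/def2-SVP and 46.3 kcal/mol at ωB97M-V/def2-TZVP, differ by 1.2 kcal/mol; once the median is added the distance is 2.2 kcal/mol (the sum: 48.5 kcal/mol): within the allowance; on this step the median added makes the miss larger, not smaller. This step belongs to the 128 steps counted.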